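`COC(=O)c1ccc([N+:1]([BH3-:5])=[CH2:9])cc1`

Three groups sit on the nitrogen N1 of the molecule on the left, `COC(=O)c1ccc([N+:1]([BH3-:5])=[CH2:9])cc1`: a boron, B5, that carries three hydrogens, one of them H5; a methylene end, C9, joined to N1 by a double bond; and a benzene ring with a methyl ester group para to N1. The molecule on the right is `COC(=O)c1ccc([N:1]([BH2:5])[CH3:9])cc1`. The step drawn here, read from left to right, is a hydride shift from boron to carbon in the Lewis adduct of a borane and an imine. The step starts from the Lewis adduct of the borane and the imine, and the B-N bond stays; the saddle point and the path are computed here for that adduct alone, in the gas phase. In the left-hand molecule N1 bears a formal plus charge and B5 a formal minus charge, and C9 holds two hydrogens. The right-hand molecule has no formal charges. Its N1 is bonded to the ring, to B5 and to C9. Its B5 holds two hydrogens beside N1, which leaves that boron with three bonds. Its C9 holds three hydrogens, one of them the former H5, and is now a methyl group on N1. The new bond on the product side is H5-C9, and the bond that is gone is B5-H5: H5 passes from B5 to C9. C9-N1 drops to a single bond. The comparison is of electronic energies in the gas phase; the two levels differ in how the energy is computed, not in the structures: the geometries are those of B3LYP-D3(BJ)/def2-SVP; reaction energies are differences between the reactant and the product, each at its lowest located minimum. This step's reaction energy is -33.0 kcal/mol at B3LYP-D3(BJ)/def2-SVP and -31.8 kcal/mol at B3LYP-D3(BJ)/def2-TZVP; the shift is +1.2 kcal/mol. For this class (108 counted steps), shifts run from +0.9 kcal/mol to +1.6 kcal/mol in eight cases of ten, with a median of +1.3 kcal/mol; among those counted, this step lies inside that span. As to a further step of the class, the class's rule gives that step's reaction energy at B3LYP-D3(BJ)/def2-TZVP as the one at B3LYP-D3(BJ)/def2-SVP plus 1.3 kcal/mol; 0.4 kcal/mol is the margin (how far that span reaches from its median); the margin tells how well the one level can stand in for the other in this class, not how accurate either is. For this step the rule yields -33.0 kcal/mol plus 1.3 kcal/mol, that is -31.7 kcal/mol, where B3LYP-D3(BJ)/def2-TZVP gives -31.8 kcal/mol; the two values lie 0.1 kcal/mol apart, inside the margin; taken over unchanged, the value at B3LYP-D3(BJ)/def2-SVP would lie 1.2 kcal/mol from the one at B3LYP-D3(BJ)/def2-TZVP.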